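Here is what I see in the drawing of `C[C@@H:2]1[C:4](C2OCCO2)=[CH:8][CH2:3][S:6]1(=O)=O`: a five-membered ring with one sulfur in it. The second starting structure, `C[C@H:2]1[C:4](C2OCCO2)=[CH:8][CH2:3][S:6]1(=O)=O`, has the same connections, with the opposite drawn sense at C2. The two are mirror images, and either enantiomer can take either of the paths described below. S6 carries two oxygens and is bonded to two ring carbons, C2 and C3. C2 bears a methyl group and one hydrogen. C3 is a plain methylene. Next to C2 stands C4, which bears a dioxolanyl group, and C4 is joined by the ring's one double bond to C8. C8 has one hydrogen and connects on to C3. The substituents all sit on the C2 side of the ring: the methyl on C2 itself, the dioxolanyl group one atom along on C4.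

Now the bonds. C2-S6 breaks and C3-S6 breaks, and S6 leaves with its two oxygens as sulfur dioxide. C2-C4 rises to a double bond, C8-C3 rises to a double bond, and C4-C8 drops to a single bond. What is left is a diene with the methyl on C2 and the dioxolanyl group on C4. Both paths change the same bonds, and they part only over the geometry of the new C2-C4 double bond. The Z-alkene path is written `C[C@@H:2]1[C:4](C2OCCO2)=[CH:8][CH2:3][S:6]1(=O)=O>>C/[CH:2]=[C:4](\C1OCCO1)[CH:8]=[CH2:3].O=[S:6]=O`, and the E-alkene path `C[C@H:2]1[C:4](C2OCCO2)=[CH:8][CH2:3][S:6]1(=O)=O>>C/[CH:2]=[C:4](/C1OCCO1)[CH:8]=[CH2:3].O=[S:6]=O`.

From the structures one would expect the difference to lie in how the methyl group on C2 turns as the ring opens. The forecaster pictured the methyl group turning inward on the way to the E-alkene. It would then sweep toward the inner hydrogen on C3 and would settle in the tight inner position of the growing diene. On the way to the Z-alkene the methyl group would turn outward and would end up beside the dioxolanyl group on C4. The forecaster reasoned that this second contact would cost something too, but that the dioxolanyl group could turn aside. The forecaster judged that the inward turn would be the more costly of the two. The forecaster expected that the Z-alkene path would have the lower barrier. It reasoned that the two penalties would partly cancel, and it guessed a figure for the gap between the barriers.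

The level is ωB97M-V/def2-TZVP//B3LYP-D3(BJ)/def2-SVP in the gas phase and the energies are given in electronic energy, unless something else is named; a barrier is counted from the reactant at its lowest located minimum. The blind forecast that the Z-alkene path would have the lower barrier holds: the barrier in electronic energy above the reactant at its lowest located minimum at ωB97M-V/def2-TZVP//B3LYP-D3(BJ)/def2-SVP in the gas phase on the Z-alkene path, 33.6 kcal/mol, is lower than that on the E-alkene path, 36.7 kcal/mol. As for the size of the gap, the blind forecast of 1.5 kcal/mol for the gap by which the Z-alkene path would lie below the other, both barriers taken in electronic energy above the reactant at its lowest located minimum at ωB97M-V/def2-TZVP//B3LYP-D3(BJ)/def2-SVP in the gas phase, came out 1.6 kcal/mol too small, which counts as a hit.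

Putting the two paths next to each other, the barrier in electronic energy above the reactant at its lowest located minimum at ωB97M-V/def2-TZVP//B3LYP-D3(BJ)/def2-SVP in the gas phase of the Z-alkene path lies 3.1 kcal/mol below that of the E-alkene path, and the Z-alkene path is favoured over the E-alkene path, of the paths computed.

What separates the two saddle points? A chemist wants to know how far each carbon-sulfur bond has gone there. By bond order is meant the Wiberg bond order in the IAO basis, by charge the IAO charge, at B3LYP-D3(BJ)/def2-SVP. The transition state is central in both paths. Start with the path to the Z-alkene, where the methyl-bearing carbon and the methylene carbon are the two ends to watch. C2-S6 has made 57% of its change in bond order at the Z-alkene transition state, and C3-S6 has made 52% of its change in bond order. C2-S6 and C3-S6 are about equally far along at the Z-alkene transition state. Then comes the path to the E-alkene, with the same two bonds to watch. C2-S6 has made 51% of its change in bond order at the E-alkene transition state, and C3-S6 has made 60% of its change in bond order.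

The atoms at the ends of the breaking bonds are worth a look as well: C2, C3 and S6. The charge on C2 at the Z-alkene transition state, -0.14 e, is more positive than that at the E-alkene transition state, -0.17 e. For the methylene end, the calculation has -0.33 e on C3 at the Z-alkene transition state, beside -0.31 e on C3 at the E-alkene transition state. The charge on S6 at the E-alkene transition state, 1.49 e, and that at the Z-alkene transition state, 1.50 e, are about the same.

Both paths end in a diene and a molecule of sulfur dioxide, and the two dienes differ only at the C2-C4 double bond. The reaction energy in electronic energy between the separate, relaxed molecules of the two sides at ωB97M-V/def2-TZVP//B3LYP-D3(BJ)/def2-SVP in the gas phase on the E-alkene path, 20.2 kcal/mol, is lower than that on the Z-alkene path, 22.6 kcal/mol. One last pair of barriers belongs to the level of the geometries: the barrier in electronic energy above the reactant at its lowest located minimum at B3LYP-D3(BJ)/def2-SVP in the gas phase on the E-alkene path, 20.6 kcal/mol, is higher than that on the Z-alkene path, 19.0 kcal/mol.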